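`C/[N:4]=[N+:9](\C)[N-:7]C.c1coc([C:8]#[CH:5])c1`

You have two bonds to make here, N4-C5 and N7-C8, in `C/[N:4]=[N+:9](\C)[N-:7]C.c1coc([C:8]#[CH:5])c1>>C[N:4]1[N:9](C)[N:7](C)[C:8](c2ccco2)=[CH:5]1`. As drawn, from left to right, this step is a 1,3-dipolar cycloaddition of an azimine to an alkyne.

Start on the left. What is the azimine? It is an open chain of three nitrogens, N4, N9 and N7, with N4 drawn double to N9 and N9 drawn single to N7. Where are the formal charges? You find the plus on N9 and the minus on N7. The partner is a terminal alkyne, with C8 and C5 joined by a triple bond.

What sits at the reacting atoms? N4 and N7 each carry a methyl group, and the central N9 carries a third. C5 carries a hydrogen, and C8 carries a furan ring, attached through the ring carbon next to oxygen.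

Now look at the right-hand side. What have you got there? You have one neutral molecule, built on a five-membered ring. Walk round it: N4, N9, N7, C8, C5, and back to N4. And which bonds are gone? None is gone as drawn. N4-N9 drops to a single bond, and C5-C8, triple on the left, is a double bond on the right.

Both levels are run on one set of geometries, from B3LYP-D3(BJ)/def2-SVP; reaction energies are differences between the separate, relaxed molecules of the two sides; the energies are electronic, in the gas phase. This step's reaction energy reads -53.8 kcal/mol at M06-2X/def2-TZVP and -56.1 kcal/mol at ωB97M-V/def2-TZVP, a shift of -2.3 kcal/mol. In this class, with 413 steps counted, the same change of level shifts the reaction energy by -2.8 kcal/mol in the median, by -3.7 kcal/mol to -1.8 kcal/mol in eight of ten; among those counted, this step lies inside that span. As to a further step of the class, take 2.8 kcal/mol off the value at M06-2X/def2-TZVP, and the result estimates its reaction energy at ωB97M-V/def2-TZVP, with a margin of 1.0 kcal/mol, as far as that span reaches from the median; such a margin covers the move from one level to the other and says nothing of the error left at the second. On this step: -53.8 kcal/mol less 2.8 kcal/mol gives -56.6 kcal/mol; the value computed at ωB97M-V/def2-TZVP is -56.1 kcal/mol, 0.5 kcal/mol away, inside the margin.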